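I start with what is drawn. The reactant is `Cl[c:1]1[cH:2]cc[c:4]([O:3][CH2:7][CH:9]=[CH2:5])[cH:10]1`. A benzene ring carries two groups. C1 bears the chlorine. C4 bears the oxygen O3, and O3 is tied to the allyl chain through C7. The chain runs C7, C9, C5, with the double bond drawn between C9 and C5. C10 sits in the ring between C1 and C4, and it bears one hydrogen. That puts C10 next to both substituted carbons.

Now the product, `Cl[C:1]1=[CH:2]C=C[C:4](=[O:3])[C@H:10]1[CH2:5][CH:9]=[CH2:7]`. C5 is attached to C10. O3 has let go of C7. I write the changes down one at a time. C10-C5 forms. O3-C7 breaks. C4-O3 rises to a double bond, which makes a ketone at C4. C7-C9 rises to a double bond. C9-C5 drops to a single bond. C10 still holds its hydrogen and now has four single bonds, so it is a stereocentre and the ring is a cyclohexadienone.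

I count the atoms that take part: C10, C4, O3, C7, C9, C5. Six atoms. At the saddle point the reacting atoms form a ring of six atoms, and its shape is a boat.

How high is the climb to that saddle point? What does the step cost from one side to the other? And how much does the barrier move when the level changes on the same optimised structures? I need a convention for the energies: barriers are counted from the reactant at its lowest located minimum; unless something else is named they are given in electronic energy, in the gas phase, at B3LYP-D3(BJ)/def2-SVP.

I take the geometry's own level as the reference. The calculation gives a 36.5 kcal/mol barrier in electronic energy above the reactant at its lowest located minimum at B3LYP-D3(BJ)/def2-SVP in the gas phase. For the step from side to side it gives an 8.3 kcal/mol reaction energy in electronic energy between the separate, relaxed molecules of the two sides at B3LYP-D3(BJ)/def2-SVP in the gas phase.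

Next I go to the level whose name differs only by the missing dispersion term. The calculation gives a 40.1 kcal/mol barrier in electronic energy above the reactant at its lowest located minimum at B3LYP/def2-SVP//B3LYP-D3(BJ)/def2-SVP in the gas phase. Against my reference, in electronic energy in the gas phase, the change from B3LYP-D3(BJ)/def2-SVP to B3LYP/def2-SVP//B3LYP-D3(BJ)/def2-SVP raises the barrier, counted from the reactant at its lowest located minimum, by 3.7 kcal/mol.

Then I keep the reference's name and change the basis set in it. The calculation gives a 34.5 kcal/mol barrier in electronic energy above the reactant at its lowest located minimum at B3LYP-D3(BJ)/def2-TZVP//B3LYP-D3(BJ)/def2-SVP in the gas phase. Here, in electronic energy in the gas phase, the change from B3LYP-D3(BJ)/def2-SVP to B3LYP-D3(BJ)/def2-TZVP//B3LYP-D3(BJ)/def2-SVP lowers the barrier, counted from the reactant at its lowest located minimum, by 2.0 kcal/mol.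

Now a level with another name altogether. The calculation gives a 44.9 kcal/mol barrier in electronic energy above the reactant at its lowest located minimum at M06-2X/def2-TZVP//B3LYP-D3(BJ)/def2-SVP in the gas phase, and alongside it a 10.6 kcal/mol reaction energy in electronic energy between the separate, relaxed molecules of the two sides at M06-2X/def2-TZVP//B3LYP-D3(BJ)/def2-SVP in the gas phase. Set against the reference, in electronic energy in the gas phase, the change from B3LYP-D3(BJ)/def2-SVP to M06-2X/def2-TZVP//B3LYP-D3(BJ)/def2-SVP raises the barrier, counted from the reactant at its lowest located minimum, by 8.5 kcal/mol.

One level remains. The calculation gives a 45.9 kcal/mol barrier in electronic energy above the reactant at its lowest located minimum at ωB97M-V/def2-SVP//B3LYP-D3(BJ)/def2-SVP in the gas phase. For this one, in electronic energy in the gas phase, the change from B3LYP-D3(BJ)/def2-SVP to ωB97M-V/def2-SVP//B3LYP-D3(BJ)/def2-SVP raises the barrier, counted from the reactant at its lowest located minimum, by 9.4 kcal/mol.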